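The question is this: for the step `[CH2:5]=[S+:1][O-:9].C[C:8](C)=[CH:3]C(=O)C(F)(F)F>>C[C:8]1(C)[O:9][S:1][CH2:5][C@H:3]1C(=O)C(F)(F)F`, how high is the barrier, how long are the two forming bonds at the transition state, and where on the path does that transition state lie? The forecaster pictured the sulfine as a three-atom dipole running carbon, sulfur, oxygen that would add across the carbon-carbon double bond of the other molecule. As drawn, from left to right, this step is a 1,3-dipolar cycloaddition of a sulfine (a thiocarbonyl oxide) to an alkene. Partner A is `[CH2:5]=[S+:1][O-:9]`, which bears S1, C5 and O9, and partner B is `C[C:8](C)=[CH:3]C(=O)C(F)(F)F`, which bears C3 and C8.

In partner A, S1 stands between C5 and O9. As drawn, C5-C3 and O9-C8 form, and the product ring holds the five atoms C3, C5, S1, O9 and C8. C8 carries two methyl groups, and C3 carries the trifluoroacetyl group, which stays outside the ring. The forecaster reasoned that this group should polarize the alkene, with C8 as the electrophilic end and C3 as the nucleophilic end. It reasoned that O9 of partner A would be the nucleophilic terminus and C5 the electrophilic one. Matching ends should pair oxygen with C8 and carbon with C3. The forecaster argued that O9 would still have to reach a fully substituted carbon shielded by two methyl groups. C5 was expected to have an easier approach to a carbon bearing one hydrogen. The forecaster concluded that C5-C3 should therefore be clearly the shorter of the two forming bonds at the transition state, with O9-C8 still quite long. It judged that complementary ends would lower the barrier, while the trisubstituted alkene and the shielded C8 would raise it. The forecaster concluded that both forming bonds would be of intermediate length, so the transition state should be central.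

Now the computed structure, one item after the other. In the calculation, the path runs in one stage, and the saddle point has a single imaginary frequency of 406i cm-1. The reacting atoms form a ring of five atoms there, in the exo arrangement, with the carbonyl of the trifluoroacetyl group s-cis to the C3-C8 double bond. At the carbon end of the dipole, the optimised structure has C5-C3 at 2.33 Å at the transition state; the forecast of 2.20 Å for C5-C3 was 0.13 Å too short, which counts as a hit. At the oxygen end, the same structure has O9-C8 at 2.04 Å. The forecast of 2.45 Å for O9-C8 was 0.41 Å too long. The forecast that C5-C3 would be clearly the shorter forming bond does not hold: O9-C8 is the shorter. In the imaginary mode, the motion divides as follows: C5-C3 makes up 58% of the stretching of the two forming bonds in the imaginary mode, and O9-C8 makes up 42% of the stretching of the two forming bonds in the imaginary mode. The ring of the product then closes with C5-C3 at 1.54 Å at the product end of the path and O9-C8 at 1.44 Å.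

Energies come next: unless something else is named, an energy here is an electronic energy at ωB97M-V/def2-TZVP on geometries from B3LYP-D3(BJ)/def2-SVP in the gas phase, and a barrier is counted from the complex of the two partners. Between the frontier orbitals of the two partners, the calculation places a gap of 5.0 eV from the HOMO of partner A to the LUMO of partner B at B3LYP-D3(BJ)/def2-SVP and a gap of 5.2 eV from the HOMO of partner B to the LUMO of partner A at B3LYP-D3(BJ)/def2-SVP. Bending the two partners into their shapes at the saddle point costs energy, and the electronic distortion energy of partner A at B3LYP-D3(BJ)/def2-SVP in the gas phase, 12.6 kcal/mol, is larger than that of partner B, 10.7 kcal/mol. Against that cost stands an electronic interaction energy of -18.6 kcal/mol between the two distorted partners at the transition state at B3LYP-D3(BJ)/def2-SVP in the gas phase. A first energy for the climb is a 4.8 kcal/mol barrier in electronic energy above the separated molecules at B3LYP-D3(BJ)/def2-SVP in the gas phase. The climb in question comes out as a 22.7 kcal/mol barrier in electronic energy above the complex of the two partners at ωB97M-V/def2-TZVP//B3LYP-D3(BJ)/def2-SVP in the gas phase. The blind forecast of 19.0 kcal/mol for the barrier in electronic energy above the complex of the two partners at ωB97M-V/def2-TZVP//B3LYP-D3(BJ)/def2-SVP in the gas phase was 3.7 kcal/mol too low. The path ends with a reaction energy in electronic energy between the minima at the two ends of the path at ωB97M-V/def2-TZVP//B3LYP-D3(BJ)/def2-SVP in the gas phase that comes to -26.8 kcal/mol.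

What remains is the position of the transition state on the path. Charges are IAO charges and bond orders are Wiberg bond orders in the IAO basis, at B3LYP-D3(BJ)/def2-SVP. In these terms, the bond order of C5-C3 at the transition state, 0.32, and that of O9-C8, 0.36, are about the same. C5-C3 has covered 32% of the way to its product bond order at the transition state, and O9-C8 has covered 38% of the way to its product bond order. Inside the partners, the saddle point has a C5-S1 bond order of 1.42, a C3-C8 bond order of 1.34 and an S1-O9 bond order of 1.11. The two forming bonds have made 35% of their change in bond order on average, with a synchronicity of 0.92 at the transition state. The blind forecast that the transition state would be central does not hold: the transition state is early.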